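What does it do to a four-membered transition state when the oxygen that migrates carries an amino group in place of a hydrogen?

The parent reaction is `O[C:7](O)=[CH:2][C:1](=[O:9])[OH:8]>>O[C:7](O)([OH:8])[CH:2]=[C:1]=[O:9]`. O8 begins on the acyl carbon C1 and ends on C7, the carbon that already bears two hydroxyl groups. The bond C7-O8 forms and the bond O8-C1 breaks, and the reacting atoms C1, C2, C7 and O8 make up a ring of four atoms. In the drawn structures C7-C2 drops to a single bond and C2-C1 rises to a double bond, which leaves a ketene unit at C1.

The second member is `N[O:8][C:1](=[O:9])[CH:2]=[C:7](O)O>>N[O:8][C:7](O)(O)[CH:2]=[C:1]=[O:9]`. Nothing is altered but the group on O8, which is hydrogen in one case and amino in the other. The change sits directly on the atom that gives up one bond and takes up another.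

How high is the climb in each case? As a convention, barriers are counted from the minimum at the reactant end of the path; unless something else is named they are given in electronic energy, in the gas phase, at ωB97M-V/def2-TZVP//B3LYP-D3(BJ)/def2-SVP. The calculation finds that going from the hydrogen member to the amino member lowers the barrier in electronic energy above the minimum at the reactant end of the path at ωB97M-V/def2-TZVP//B3LYP-D3(BJ)/def2-SVP in the gas phase by 6.4 kcal/mol, from 46.4 kcal/mol to 40.0 kcal/mol.

Where does the step end? According to the calculation, the reaction energy in electronic energy between the minima at the two ends of the path at ωB97M-V/def2-TZVP//B3LYP-D3(BJ)/def2-SVP in the gas phase for the hydrogen member, 19.0 kcal/mol, is higher than that for the amino member, 15.8 kcal/mol.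

Now the two transition states. O8 carries the varied group, and the bond it gives up is the one to C1. How long is it at the saddle point? The calculation gives that O8-C1 at the transition state of the hydrogen member, 1.64 Å, and C1-O8 at the transition state of the amino member, 1.62 Å, are about the same.

And the bond that O8 is about to make with C7? Here C7-O8 at the transition state of the hydrogen member, 1.90 Å, and that bond at the transition state of the amino member, 1.90 Å, are about the same.

How do the two bonds compare inside each member? In the parent, O8-C1 at the transition state of the hydrogen member, 1.64 Å, is shorter than C7-O8, 1.90 Å. With the amino group on O8, C7-O8 at the transition state of the amino member, 1.90 Å, is longer than C1-O8, 1.62 Å. On the position along the path, the transition state is central in both members.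

What remains is the distribution of charge over the reacting atoms. For what comes next, the bond orders are of Wiberg's kind, in the IAO basis and the charges are IAO charges, at B3LYP-D3(BJ)/def2-SVP. At the carbon that receives O8, the charge on C7 at the transition state of the hydrogen member, 0.58 e, and that at the transition state of the amino member, 0.57 e, are about the same. At the carbon that releases it, the charge on C1 at the transition state of the hydrogen member, 0.45 e, and that at the transition state of the amino member, 0.44 e, are about the same. On the migrating oxygen itself, the calculation gives that the charge on O8 at the transition state of the hydrogen member, -0.53 e, is more negative than that at the transition state of the amino member, -0.31 e.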